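Question: in the step `C[C:9](C)=[S+:4][O-:2].N#C[C:3]#[C:7]C#N>>C[C:9]1(C)[S:4][O:2][C:7](C#N)=[C:3]1C#N`, how far along its path does the saddle point lie, and where does that place this step among others of its class?

Two bonds have to be made, C9-C3 and O2-C7, and two drawn multiple bonds have to give way: C9-S4 drops to a single bond, and C3-C7 drops to a double bond. The step drawn here, read from left to right, is a 1,3-dipolar cycloaddition of a sulfine (a thiocarbonyl oxide) to an alkyne.

The sulfine `C[C:9](C)=[S+:4][O-:2]` is a chain of three reacting atoms, C9, S4 and O2. C9 carries two methyl groups and is joined to S4 by a double bond. S4 has a formal positive charge, and O2, at the other end of the chain, has a formal negative charge. C9 bears no hydrogen.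

The alkyne `N#C[C:3]#[C:7]C#N` brings two reacting atoms, C3 and C7, joined by a triple bond. Each of them carries one cyano group, and neither bears a hydrogen. The two ends of the alkyne therefore carry the same group as drawn.

The two ends of the sulfine chain are the atoms that take up the alkyne: C9 is joined to C3, and O2 is joined to C7. S4, the middle atom of the chain, gains no new partner. All of these changes belong to the same step as drawn.

The product `C[C:9]1(C)[S:4][O:2][C:7](C#N)=[C:3]1C#N` contains a ring of five atoms, running C9, S4, O2, C7, C3 and back to C9, and it carries no formal charges. In that ring C9 still has both methyl groups and is now bonded to S4 and C3. C3 and C7 each keep their cyano group and are linked by a double bond, and C7 also holds O2.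

Between these two ends of the path lies the saddle point, where the reacting atoms C9, S4, O2, C7 and C3 form a ring of five atoms. The path was followed from that saddle point down to both sides.

How far a bond has come means the share that it has made of its change in Wiberg bond order between the path's two ends; energies are electronic, at B3LYP-D3(BJ)/def2-SVP, in the gas phase, counted from the complex of the two partners. The step has a barrier of 16.4 kcal/mol and a reaction energy of -47.8 kcal/mol. At the saddle point C9-C3 measures 2.53 Å (bond order 0.21) and O2-C7 measures 1.81 Å (bond order 0.48). At the saddle point the two forming bonds have come 32% of their way on the mean; its class, 405 steps computed alike, has a median of 30%, with eight of ten from 28% to 31%: this step lies at the upper edge of that span, within a point of its end. These steps split at their median reaction energy, -57.5 kcal/mol: the more downhill half has its saddle points at a median of 29%, the other half at 30%: within a point of each other: in this class the two halves do not part; this step is of the less downhill half. Three classes computed alike, in the order of their median reaction energies, each with that median and with the median of how far the bonds have come at its saddle points: this step's class, 405 steps: -57.5 kcal/mol, 30%; a transfer of two hydrogens from formic acid to an imine, drawn as one step, 37 steps: -17.3 kcal/mol, 50%; a [2+2] cycloreversion of a beta-lactam to an alkene and an isocyanate, 34 steps: +13.8 kcal/mol, 66%. On a next step of this step's class allow for 2 points to either side of the class's median: eight of ten or more of its steps lie within that. Oxidised sulfur needs a larger basis than def2-SVP. With the geometries unchanged, a better level, ωB97M-V/def2-TZVP, gives this step a barrier of 22.2 kcal/mol and a reaction energy of -45.3 kcal/mol. At ωB97M-V/def2-TZVP the median reaction energy for this step's class would be about -50 kcal/mol in place of -57.5 kcal/mol.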